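`ClC=[C:2]=[O:5].CC[C:8](C)=[C:4]=O`

Both starting materials are ketenes, and they differ in what sits on the end carbon of the cumulated chain. In one, that end carbon carries a chlorine and a hydrogen, and next to it stands C2, the central ketene carbon, with O5 as its oxygen. In the other, the end carbon is C8, which carries an ethyl and a methyl group and has no hydrogen at all; next to it stands C4, the central carbon, with an oxygen of its own that bears no label. Drawn out, the reaction is `ClC=[C:2]=[O:5].CC[C:8](C)=[C:4]=O>>CC[C@:8]1(C)/[C:2](=C/Cl)[O:5][C:4]1=O`.

Now walk through the right-hand side atom by atom. C8 is bonded to C2 there, so the carbon with the two alkyl groups is now joined to the central carbon of the chlorinated partner. O5 is bonded to C4, so the oxygen of that same partner is now joined to the central carbon of the other one. C4 keeps its unlabelled oxygen as a carbonyl and now holds O5 as well, which gives an ester carbon. C2 keeps its double bond to the chlorinated carbon, and that double bond now stands outside the ring, with the chlorine and the hydrogen on the outer carbon. C8 ends up with four different groups, namely ethyl, methyl, C2 and C4, so it is a stereocentre as drawn.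

The product is a four-membered lactone. Its ring oxygen has a carbonyl carbon on one side and an alkene carbon on the other, which a synthetic chemist reads as an enol ester. How high is the pass from the two ketenes to this ring?

Each number in a solvent rests on single points at the gas-phase geometries, in electronic energy at B3LYP-D3(BJ)/def2-SVP, and is set against the gas phase; the barrier is counted from the complex of the two partners; up to 0.5 kcal/mol counts as about the same. The calculation gives a barrier of 13.3 kcal/mol in the gas phase. The conductor-like model lowers the barrier by 8.8 kcal/mol in acetonitrile and lowers it by 4.6 kcal/mol in toluene. SMD lowers the barrier by 8.6 kcal/mol in acetonitrile and lowers it by 3.9 kcal/mol in toluene. Between the conductor-like model and SMD the barrier differs most for toluene: by 0.7 kcal/mol, SMD's being the higher. By charge is meant the IAO charge. The labelled atoms are C8, the carbon with the ethyl and methyl groups, C4, its ketene neighbour, C2, the central carbon of the chlorinated partner, and O5, that partner's oxygen; C8-C2 forms, C4-O5 forms, C8-C4 drops to a single bond and C2-O5 drops to a single bond. Signs aside, the labelled atoms bear about as much charge at the transition state as at the reactant end of the path. Take 100 steps computed alike whose labelled atoms bear about as much charge, signs aside, at the transition state: acetonitrile in the conductor-like model lowers the barrier in 51 of them, leaves it about the same in 33 and raises it in 16; this step is among the 51 with the lower barrier; in SMD acetonitrile lowers this step's barrier.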